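The reactant `C/C(OC(C)C)=[C:9]1/[CH2:7][C:4](=O)[O:1]1` contains a four-membered ring. C4 carries the carbonyl oxygen and is bonded to O1 and to the methylene carbon C7. C9 is bonded to O1 and C7, and it carries an exocyclic double bond to a carbon that bears a methyl group and an isopropoxy group. The step as drawn is `C/C(OC(C)C)=[C:9]1/[CH2:7][C:4](=O)[O:1]1>>CC(OC(C)C)=[C:9]=[CH2:7].O=[C:4]=[O:1]`. The step drawn here, read from left to right, is a loss of carbon dioxide from a 4-alkylidene beta-lactone to an allene.

Two bonds break, C7-C4 and O1-C9. In the drawn products C7-C9 rises to a double bond and C4-O1 rises to a double bond. Which of the two breaking bonds should give way first, and what should the path look like?

The forecaster reasoned that the isopropoxy group would make the alkene on C9 electron-rich. The forecaster reasoned that stretching O1-C9 would put positive character on that alkene framework, and that the ether oxygen would stabilise it. Negative charge was expected to gather around C4 and O1. C7-C4 was expected to have no such help. O1-C9 should therefore lengthen first, with C7-C4 following in the same motion.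

The forecaster expected a single transition state with no zwitterion between the two ends. It pictured that transition state near the middle of the path. The forecaster also judged how high the barrier should be for a thermal splitting of this lactone.

To follow the path, two conventions are needed. Unless something else is named, an energy here is an electronic energy at B3LYP-D3(BJ)/def2-SVP in the gas phase, and a barrier is counted from the minimum at the reactant end of the path. Bond orders are Wiberg bond orders in the IAO basis and charges are IAO charges.

How do C7-C4 and O1-C9 stand on the climb? 25% into the stretch of the path in which the bonds change, the electronic energy at B3LYP-D3(BJ)/def2-SVP in the gas phase stands at 28.2 kcal/mol above the minimum at the reactant end of the path; C7-C4 is 1.58 Å long (bond order 0.87), O1-C9 is 1.87 Å long (0.68).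

Where does the transition state lie? The transition state lies at 57% of the stretch of the path in which the bonds change. The blind forecast that the transition state would be central does not hold: the two breaking bonds have made 61% of their change in bond order at the transition state, on average: by that measure (under 40% early, over 60% late) it is late; where it lies on the way, in per cent of the stretch, is another measure.

How high is the transition state? The calculation arrives at a barrier in electronic energy above the minimum at the reactant end of the path at ωB97M-V/def2-TZVP//B3LYP-D3(BJ)/def2-SVP in the gas phase that comes to 50.2 kcal/mol. The path's own profile has a barrier in electronic energy above the minimum at the reactant end of the path at B3LYP-D3(BJ)/def2-SVP in the gas phase that comes to 46.2 kcal/mol. The blind forecast of 32.0 kcal/mol for the barrier in electronic energy above the minimum at the reactant end of the path at B3LYP-D3(BJ)/def2-SVP in the gas phase lies 14.2 kcal/mol under the calculated value.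

Do the two breaking bonds change together or one after the other? O1-C9 is further along than C7-C4 at the transition state. O1-C9 reaches half of its change at 42% of the stretch of the path in which the bonds change, and C7-C4 reaches half of its change at 60% of that stretch. The blind forecast that O1-C9 would change before C7-C4 along the path holds: along the path C7-C4 lags behind O1-C9.

How many stages does the path have? The forecast that the path would run in one stage holds: along the path the bonds change in one stage.

What remains of C7-C4 and O1-C9 beyond the transition state? 96% into the stretch of the path in which the bonds change, the electronic energy at B3LYP-D3(BJ)/def2-SVP in the gas phase stands at 23.8 kcal/mol above the minimum at the reactant end of the path; C7-C4 is 2.20 Å long (bond order 0.10), O1-C9 is 2.36 Å long (0.02). At 96% of that stretch the path is not yet at its end: the energy there lies 28.7 kcal/mol above the minimum at the product end of the path. The step comes out with a reaction energy of -4.9 kcal/mol in electronic energy between the minima at the two ends of the path at B3LYP-D3(BJ)/def2-SVP in the gas phase.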